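Start with the drawn structures. `C/[N:4]=[N+:6](\C)[N-:1]C(=O)C(F)(F)F` is a chain of three nitrogens. N4 carries a methyl group and is double-bonded to N6, N6 carries a second methyl group and a formal positive charge, and N1 carries a formal negative charge and the trifluoroacetyl group. `[CH:3]#[C:5]c1cccnc1` is an alkyne with a hydrogen on C3 and a pyridine ring on C5. The two ends of the chain can add across the triple bond in two ways, and each way closes a five-membered ring of three nitrogens and two carbons.

On path 2, N4-C5 and N1-C3 form: `C/[N:4]=[N+:6](\C)[N-:1]C(=O)C(F)(F)F.c1cncc([C:5]#[CH:3])c1>>C[N:4]1[N:6](C)[N:1](C(=O)C(F)(F)F)[CH:3]=[C:5]1c1cccnc1`. The methyl group on N4 then stands next to the pyridine ring on C5, and the trifluoroacetyl group on N1 stands next to C3 with its hydrogen. On path 1, N4-C3 and N1-C5 form: `C/[N:4]=[N+:6](\C)[N-:1]C(=O)C(F)(F)F.c1cncc([C:5]#[CH:3])c1>>C[N:4]1[N:6](C)[N:1](C(=O)C(F)(F)F)[C:5](c2cccnc2)=[CH:3]1`. The trifluoroacetyl group on N1 and the pyridine ring on C5 then stand on neighbouring ring atoms.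

The forecaster reasoned that N1 would hold the larger share of the filled-orbital density and that N4 would be the comparatively electrophilic end. It reasoned that C3 would carry the larger frontier-orbital coefficient. The natural pairing would then be N1 with C3 and N4 with C5, the connectivity of path 2. The forecaster argued that path 1 would force the two largest substituents onto neighbouring atoms and that path 2 would relieve this. The forecaster expected that path 2 would have the lower barrier, and it guessed a size for the gap between the two.

Energies are given in electronic energy at ωB97M-V/def2-TZVP//B3LYP-D3(BJ)/def2-SVP in the gas phase, unless something else is named, and a barrier is counted from the separated molecules. The blind forecast that path 2 would have the lower barrier holds: the barrier in electronic energy above the separated molecules at ωB97M-V/def2-TZVP//B3LYP-D3(BJ)/def2-SVP in the gas phase on path 2, 11.5 kcal/mol, is lower than that on path 1, 12.8 kcal/mol. On the size of the gap, the blind forecast of 2.5 kcal/mol for the gap by which path 2 would lie below the other, both barriers taken in electronic energy above the separated molecules at ωB97M-V/def2-TZVP//B3LYP-D3(BJ)/def2-SVP in the gas phase, came out 1.2 kcal/mol too large, which counts as a hit.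

In the calculation, the barrier in electronic energy above the separated molecules at ωB97M-V/def2-TZVP//B3LYP-D3(BJ)/def2-SVP in the gas phase of path 2 lies 1.3 kcal/mol below that of path 1. Path 2 is favoured over path 1, of the paths computed. The levels tried agree only in part on this verdict, and the verdict here stands at ωB97M-V/def2-TZVP.

What sets the two paths apart? The products are the place to begin: the reaction energy in electronic energy between the separate, relaxed molecules of the two sides at ωB97M-V/def2-TZVP//B3LYP-D3(BJ)/def2-SVP in the gas phase on path 1, -61.2 kcal/mol, and that on path 2, -62.1 kcal/mol, are about the same.

Now the two transition states, in each of which the reacting atoms form a ring of five atoms. Take path 2: N1-C3 at the transition state of path 2, 2.04 Å, is shorter than N4-C5, 2.26 Å. Turning to path 1, N1-C5 at the transition state of path 1, 2.38 Å, is longer than N4-C3, 2.00 Å.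

For the new bonds, bond orders are Wiberg bond orders in the IAO basis, at B3LYP-D3(BJ)/def2-SVP. The mean share of their change in bond order that the two forming bonds have made at the transition state of path 1, 30%, and that at the transition state of path 2, 31%, are about the same. The transition state is early in both paths. Next comes the balance between the two new bonds: the synchronicity at the transition state of path 1, 0.74, is smaller than that at the transition state of path 2, 0.84.

One last look goes to the level used for the geometries: the barrier in electronic energy above the separated molecules at B3LYP-D3(BJ)/def2-SVP in the gas phase on path 1, 4.9 kcal/mol, and that on path 2, 4.9 kcal/mol, are about the same.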